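Which bonds have to be made, and which broken? Read the labels in this reaction: `COc1ccc([C:3]#[N+:5][CH2-:4])cc1.CS[C:6]#[CH:1]>>COc1ccc([C:3]2=[N:5][CH2:4][C:6](SC)=[CH:1]2)cc1`. The step drawn here, read from left to right, is a 1,3-dipolar cycloaddition of a nitrile ylide to an alkyne.

Take the two partners in turn, and you can answer from the drawing alone. The nitrile ylide `[CH2-:4][N+:5]#[C:3]c1ccc(OC)cc1` has a chain of three reacting atoms: C3, N5 and C4. C3 bears an aryl ring, a benzene ring with a methoxy group para to C3, and it is drawn with a triple bond to N5. N5 carries the formal positive charge. C4 is a methylene end, with two hydrogens and the formal negative charge.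

What about the alkyne? In `[CH:1]#[C:6]SC` the triple bond is C1-C6. C1 is the terminal carbon and bears one hydrogen. C6 bears the sulfur of a methylthio group.

Where does each end of the ylide go? C3 joins C1, and C4 joins C6, so two bonds form: C3-C1 and C4-C6. Does any bond break outright? None does: every atom of both partners is still there in the product. C1-C6, the triple bond of the alkyne, is a double bond in the product.

What is new in `COc1ccc([C:3]2=[N:5][CH2:4][C:6](SC)=[CH:1]2)cc1`? You now have a ring of five atoms, closed by the two new bonds and holding C3, C1, C6, C4 and N5. In that ring C3 bears the aryl ring and a double bond to N5, C4 is a ring methylene, C1 bears its hydrogen and C6 its methylthio group. The product carries formal charges on neither N5 nor C4.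

In this class two molecules meet at the saddle point; level, geometries and harmonic frequencies: B3LYP-D3(BJ)/def2-SVP, gas phase; both barriers count from the separated molecules. Zero-point energy is what a molecule's vibrations keep at absolute zero; a barrier takes in its change from starting point to saddle point. In electronic energy 2.0 kcal/mol, with zero-point energy 2.5 kcal/mol: this reaction's correction comes to +0.5 kcal/mol. Over 31 counted reactions of the class: a median of +0.7 kcal/mol, +0.4 kcal/mol to +1.1 kcal/mol for four in five. What to try on a further reaction of the class: add 0.7 kcal/mol, allow a margin of 0.4 kcal/mol; at least four cases in five stayed inside that. For this reaction the sum is 2.7 kcal/mol, the computed barrier 2.5 kcal/mol: a gap of 0.2 kcal/mol, inside the margin.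

How often such an estimate holds was counted on some computed cases of the class; for further cases it may hold less often.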